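`C[C:3]([CH:2]=[CH2:6])=[CH2:7].O=C1CC[CH:8]=[C:1]1Br`

One position on the diene changes in this series: the group on C3, and four groups are tried there, methyl, chloro, fluoro and bromo. The methyl member starts from the diene `C=CC(=C)C`, the chloro member from `C=CC(=C)Cl`, the fluoro member from `C=CC(=C)F` and the bromo member from `C=CC(=C)Br`. The partner stays the same in all four: it is `O=C1CC[CH:8]=[C:1]1Br`, a five-membered ring ketone with a bromine on C1, the alkene carbon next to the carbonyl, and a hydrogen on C8, the other alkene carbon.

All four members share one reaction, drawn here for the methyl member: `C[C:3]([CH:2]=[CH2:6])=[CH2:7].O=C1CC[CH:8]=[C:1]1Br>>C[C:3]1=[CH:2][CH2:6][C@H:8]2CCC(=O)[C@@:1]2(Br)[CH2:7]1`. Two new carbon-carbon bonds form, C6-C8 and C7-C1, and no bond breaks. The two ends of the diene, C6 and C7, each pick up one carbon of the partner's alkene. The reacting atoms form a ring of six atoms at the transition state. C2-C3 rises to a double bond, C6-C2 drops to a single bond, C3-C7 drops to a single bond and C8-C1 drops to a single bond. The product is a six-membered ring fused to the five-membered ketone ring, with the bromine still on C1 and the varied group still on C3, now at one end of the new alkene.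

The change sits directly on the diene, on one of its two inner carbons. C3 is bonded to C7, one of the two carbons that take up a new bond, and it reaches C6, the other one, through C2. As drawn, the members fall into two groups: in the chloro, fluoro and bromo members a halogen atom is bound to C3, and in the methyl member a carbon is. That leaves a few plain questions. How high is the barrier in each member? Does the energy of the whole reaction move with it? Which of the two new bonds has come further at the transition state? And what happens to the charge on the diene ends?

Start with the climb. What follows is electronic energy at ωB97M-V/def2-TZVP on geometries from B3LYP-D3(BJ)/def2-SVP in the gas phase wherever nothing else is named, with each barrier counted from the separated molecules. Take one carbon group and one halogen side by side: the barrier in electronic energy above the separated molecules at ωB97M-V/def2-TZVP//B3LYP-D3(BJ)/def2-SVP in the gas phase for the methyl member, 19.9 kcal/mol, and that for the chloro member, 19.8 kcal/mol, are about the same. Then the two remaining halogens: the barrier in electronic energy above the separated molecules at ωB97M-V/def2-TZVP//B3LYP-D3(BJ)/def2-SVP in the gas phase for the bromo member, 19.5 kcal/mol, is lower than that for the fluoro member, 20.8 kcal/mol. All four lie within a range of 1.3 kcal/mol between the lowest and the highest value of the barrier in electronic energy above the separated molecules at ωB97M-V/def2-TZVP//B3LYP-D3(BJ)/def2-SVP in the gas phase in the series.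

Now the energy of the whole reaction, from the open partners to the closed rings. The calculation arrives at a reaction energy for the methyl member of -45.2 kcal/mol in electronic energy between the separate, relaxed molecules of the two sides at ωB97M-V/def2-TZVP//B3LYP-D3(BJ)/def2-SVP in the gas phase. Beside that stands a reaction energy for the chloro member of -45.0 kcal/mol in electronic energy between the separate, relaxed molecules of the two sides at ωB97M-V/def2-TZVP//B3LYP-D3(BJ)/def2-SVP in the gas phase. The next value is a reaction energy for the fluoro member of -44.0 kcal/mol in electronic energy between the separate, relaxed molecules of the two sides at ωB97M-V/def2-TZVP//B3LYP-D3(BJ)/def2-SVP in the gas phase. The set closes with a reaction energy for the bromo member of -45.2 kcal/mol in electronic energy between the separate, relaxed molecules of the two sides at ωB97M-V/def2-TZVP//B3LYP-D3(BJ)/def2-SVP in the gas phase.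

Next, the transition state itself. Two bonds are being made, and the drawing alone leaves open how far each has come. By bond order is meant the Wiberg bond order in the IAO basis, by charge the IAO charge, at B3LYP-D3(BJ)/def2-SVP. Which of the two, C6-C8 or C7-C1, has come further? Begin with the one group that is no halogen: C6-C8 has covered 47% of the way to its product bond order at the transition state of the methyl member, and C7-C1 has covered 23% of the way to its product bond order. Among the halogens, C6-C8 has covered 47% of the way to its product bond order at the transition state of the chloro member, and C7-C1 has covered 25% of the way to its product bond order. In the optimised structures of the other two, C6-C8 has covered 49% of the way to its product bond order at the transition state of the fluoro member, and C7-C1 has covered 24% of the way to its product bond order; likewise C6-C8 has covered 47% of the way to its product bond order at the transition state of the bromo member, and C7-C1 has covered 25% of the way to its product bond order. Where does the transition state stand on the way from the open partners to the product? The transition state is early in all four members.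

The last question goes to the two diene ends, starting with C7, the carbon bonded directly to the varied position. What charge does it carry at the transition state in each member? In rising order of the charge on C7 at the transition state: the fluoro member, -0.29 e; the chloro member, -0.26 e, and the bromo member, -0.25 e, and the methyl member, -0.25 e, about the same. At C6, reached from C3 through C2, the calculation has C6 with a charge of -0.24 e at the transition state of the fluoro member and C6 with a charge of -0.25 e at the transition state of the chloro member, and the remaining pair is C6 with a charge of -0.25 e at the transition state of the bromo member and C6 with a charge of -0.25 e at the transition state of the methyl member.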